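Let us start with the bonds. In `[H]/N=[C:6](\[C:1](N)=[CH:8]\C)[CH3:3]` three bonds have to go: C3-H3 breaks at the methyl group on C6, C8-H8 breaks at the alkene carbon, and C1-C6 breaks in the middle of the carbon chain. One new bond, H8-H3, forms between the two hydrogens that are set free. What is left of the chain then falls into two fragments. C6 keeps its nitrogen, and C3-C6 rises to a double bond, which gives `C=C=N`. C1 keeps its amino group, and C1-C8 rises to a triple bond, which gives `CC#CN`. The third product is `[H][H]`.

Now we count the atoms that take part. Going round, we pass H3, C3, C6, C1, C8 and H8, and then we are back at H3. At the saddle point these reacting atoms form a ring of six atoms. The whole event is written as a single step, `[H]/N=[C:6](\[C:1](N)=[CH:8]\C)[CH3:3]>>N=[C:6]=[CH2:3].C[C:8]#[C:1]N.[H][H]`.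

The saddle point and the minima on both sides of it are optimised at B3LYP-D3(BJ)/def2-SVP, and the other levels are single points on those geometries. That leaves us with questions for the whiteboard. How high is the barrier for this step? How does that number move when the level changes? Does the reaction energy move as well?

We fix the convention now, so that every energy on the board is read the same way: energies are given in electronic energy at B3LYP-D3(BJ)/def2-SVP in the gas phase, unless something else is named, and a barrier is counted from the minimum at the reactant end of the path.

We begin with the barriers, and the calculation tells us that on the geometries optimised at B3LYP-D3(BJ)/def2-SVP, the saddle point's and those of the minima on both sides, the barrier in electronic energy above the minimum at the reactant end of the path in the gas phase comes to 123.8 kcal/mol at B3LYP-D3(BJ)/def2-SVP, 123.9 kcal/mol at B3LYP/def2-SVP and 132.7 kcal/mol at ωB97M-V/def2-TZVP.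

Next come the reaction energies, one level at a time. For the geometry's own level the calculation gives an 83.1 kcal/mol reaction energy in electronic energy between the minima at the two ends of the path at B3LYP-D3(BJ)/def2-SVP in the gas phase. With the same basis set, the next calculation gives a 78.9 kcal/mol reaction energy in electronic energy between the minima at the two ends of the path at B3LYP/def2-SVP//B3LYP-D3(BJ)/def2-SVP in the gas phase. The third calculation gives an 82.4 kcal/mol reaction energy in electronic energy between the minima at the two ends of the path at ωB97M-V/def2-TZVP//B3LYP-D3(BJ)/def2-SVP in the gas phase.

Now the shifts of the barrier against the geometry's own level, in the same order. According to the calculation, going from B3LYP-D3(BJ)/def2-SVP to B3LYP/def2-SVP//B3LYP-D3(BJ)/def2-SVP, in electronic energy in the gas phase, moves the barrier, counted from the minimum at the reactant end of the path, by 0.1 kcal/mol, which counts as about the same. For the remaining level the calculation shows that going from B3LYP-D3(BJ)/def2-SVP to ωB97M-V/def2-TZVP//B3LYP-D3(BJ)/def2-SVP, in electronic energy in the gas phase, raises the barrier, counted from the minimum at the reactant end of the path, by 8.9 kcal/mol.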